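One bond has to be made and one broken in `CC(C)C/[CH:4]=[CH:5]/[CH2:9][Si:3](F)(F)F>>CC(C)C[C@@H:4]([CH:5]=[CH2:9])[Si:3](F)(F)F`: Si3-C4 forms and Si3-C9 breaks, and the silicon atom passes from one end of the three-carbon allyl unit to the other. The reactant is an allylsilane whose reacting chain runs from C9 through C5 to C4. C9 is a methylene carbon, bonded to Si3 and to C5. C5 bears one hydrogen and stands in a double bond to C4. C4 bears one hydrogen and an isobutyl group, a methylene joined to a carbon with two methyl groups, and that group is drawn trans to C9 across the double bond. Si3 carries three fluorine atoms besides its bond to carbon. The double bond moves as well: C5-C4 drops to a single bond and C9-C5 rises to a double bond. In the product, C4 is a stereocentre that bears the silicon atom, where the reactant has no stereocentre at all. C9, now free of silicon, is the methylene end of a vinyl group standing on C4.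

Of this reaction's class 34 reactions are computed by us and summarised on a card (the numbers of one class's reactions, counted together); each is, as drawn, a 1,3-silyl shift of an allylsilane; without exception they start from an allylsilane with an (E) group at position 3 and three fluorines on silicon. Energies are electronic energies at ωB97M-V/def2-TZVP//B3LYP-D3(BJ)/def2-SVP in the gas phase; a barrier counts from the minimum at the reactant end of the path. The card's median barrier is 47.0 kcal/mol, and eight of ten of its barriers lie between 44.6 kcal/mol and 50.2 kcal/mol. The card's test on itself: each member is left out in turn and given the median of the others; the mean absolute error is 1.5 kcal/mol, and 71% of the estimates lie within two kcal/mol. Without this reaction in the count the card's median, its estimate, is 47.0 kcal/mol. The barrier that the calculation finds for this reaction is 46.7 kcal/mol. This reaction's barrier falls inside the span of eight of ten of the card's barriers. The estimate stands 0.3 kcal/mol too high, which is smaller than the 1.5 kcal/mol that the card errs by on the mean. At the saddle point, the card has Si3-C4 between 2.14 Å and 2.20 Å in eight of ten reactions and estimates 2.18 Å; calculated: 2.16 Å; the card has Si3-C9 between 2.15 Å and 2.23 Å in eight of ten reactions and estimates 2.21 Å; calculated: 2.17 Å.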